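`O[CH:9]=[O:5].C[C:7](O)([OH:3])[CH2:2]N`

Six atoms, C2, C7, O3, H3, O5 and C9, make up the ring in which the bonds of this step change at the saddle point. The step as drawn is `O[CH:9]=[O:5].C[C:7](O)([OH:3])[CH2:2]N>>C[C:7](O)=[O:3].N[CH2:2][CH:9](O)[OH:5]`. The bonds that change in this step: a carbon-carbon bond forms, a hydrogen-oxygen bond forms, a carbon-carbon bond breaks, a hydrogen-oxygen bond breaks, a carbon-oxygen single bond becomes a double bond and a carbon-oxygen double bond becomes a single bond; the members of its class, steps that start from two molecules, drawn from a public data set and recomputed here, share this pattern. The class takes in which changing bonds share an atom and leaves out all else in a structure; in size the members go up to 10 non-hydrogen atoms.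

One molecule is formic acid, `[O:5]=[CH:9]O`: its C9 bears one hydrogen atom and one hydroxyl group besides the doubly bound O5. The other, `C[C:7](O)([OH:3])[CH2:2]N`, is a geminal diol: C7 bears a methyl group, the methylene carbon C2 and two hydroxyl groups, one of them O3 with H3. C2 carries an amino group and two hydrogen atoms. Between the carbon atoms, C2-C7 breaks and C9-C2 forms. Between the oxygen atoms, H3-O3 breaks and O5-H3 forms. C7-O3 rises to a double bond, and C9-O5 drops to a single bond. The new bond C9-C2 joins C2, with its amino group, to C9, which now bears two hydroxyl groups and one hydrogen atom, in the geminal diol `NCC(O)O`. C7 now bears a methyl group, a hydroxyl group and the doubly bound O3, in acetic acid, `CC(=O)O`.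

The two barriers are taken from the separated molecules; one level serves throughout, B3LYP-D3(BJ)/def2-SVP, for geometries and harmonic frequencies too; free energies are for ideal gases at 1 atm each, 298.15 K; in this class two molecules meet at the saddle point. Three terms lead from the electronic barrier to the free energy of activation: zero-point energy, thermal enthalpy, and minus the temperature times the entropy, each as a change. This step's barrier is 62.6 kcal/mol in electronic energy and 72.3 kcal/mol in free energy: a correction of +9.7 kcal/mol. At the saddle point the two partners travel and tumble as one body; the free motion that is lost shows in the entropy term, +12.5 kcal/mol by itself. In the 109 steps counted for this class the median correction is +10.8 kcal/mol, four in five from +9.4 kcal/mol to +12.7 kcal/mol; this step's correction lies inside that range. Adding 10.8 kcal/mol to the electronic barrier of each of these steps gave the one in free energy to within 1.9 kcal/mol in at least four cases in five: the margin to keep. This step's own sum, 73.4 kcal/mol, misses the computed 72.3 kcal/mol by 1.1 kcal/mol: inside the margin. B3LYP-D3(BJ)/def2-SVP puts this step's electronic barrier too low: on the same geometries ωB97M-V/def2-TZVP gives 76.4 kcal/mol.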